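A: Start from the reactant as drawn, `N/[C:5](O)=[CH:9]\N[C:1](=O)[OH:3]`. C5 bears an amino group and a hydroxyl group and is double-bonded to C9. C9 bears one hydrogen and the nitrogen of a carbamic acid unit. That nitrogen is bonded to C1, and C1 bears a carbonyl oxygen and the hydroxyl O3.

B: And the product?

A: `N[C:5](O)([OH:3])[CH:9]1N[C:1]1=O`. C9, the nitrogen and C1 now make a ring of three atoms, with the carbonyl oxygen still on C1. C5 has an amino group and two hydroxyl groups, one of them O3.

B: Then the hydroxyl group has moved from one carbon to another. Name the bonds.

A: C1-C9 forms and C5-O3 forms. C1-O3 breaks. C5-C9 drops to a single bond.

B: Which atoms take part at the saddle point?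

A: C1, O3, C5 and C9; there the reacting atoms form a ring of four atoms.

B: Where were the geometries found?

A: The saddle point and the minima on both sides were optimised at B3LYP-D3(BJ)/def2-SVP. Every other level is a single point on those structures.

B: Then I have three questions. How high is the barrier at the geometry's own level? What does the dispersion term do to it? What does the other level give?

A: A convention comes before any number: what follows is electronic energy at B3LYP-D3(BJ)/def2-SVP in the gas phase wherever nothing else is named, with each barrier counted from the minimum at the reactant end of the path.

B: Good. The climb, then.

A: The calculation finds a barrier of 77.9 kcal/mol in electronic energy above the minimum at the reactant end of the path at B3LYP-D3(BJ)/def2-SVP in the gas phase.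

B: And the energy between the two ends?

A: For that the same calculation has a 41.5 kcal/mol reaction energy in electronic energy between the minima at the two ends of the path at B3LYP-D3(BJ)/def2-SVP in the gas phase.

B: Now take the dispersion term away.

A: That single point yields a barrier of 78.4 kcal/mol in electronic energy above the minimum at the reactant end of the path at B3LYP/def2-SVP//B3LYP-D3(BJ)/def2-SVP in the gas phase. Beside it stands a 41.5 kcal/mol reaction energy in electronic energy between the minima at the two ends of the path at B3LYP/def2-SVP//B3LYP-D3(BJ)/def2-SVP in the gas phase.

B: What is the shift?

A: At B3LYP-D3(BJ)/def2-SVP, in electronic energy, the D3(BJ) dispersion term moves the barrier, counted from the minimum at the reactant end of the path, by 0.4 kcal/mol, which counts as about the same.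

B: On to the remaining level.

A: There the computed value is a barrier of 76.0 kcal/mol in electronic energy above the minimum at the reactant end of the path at ωB97M-V/def2-TZVP//B3LYP-D3(BJ)/def2-SVP in the gas phase. The two minima are separated by a 37.3 kcal/mol reaction energy in electronic energy between the minima at the two ends of the path at ωB97M-V/def2-TZVP//B3LYP-D3(BJ)/def2-SVP in the gas phase.

B: And the shift against the geometry's own level?

A: Going from B3LYP-D3(BJ)/def2-SVP to ωB97M-V/def2-TZVP//B3LYP-D3(BJ)/def2-SVP, in electronic energy in the gas phase, lowers the barrier, counted from the minimum at the reactant end of the path, by 2.0 kcal/mol.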